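Which bonds have to be made and which broken in `F[C:2]F.C[C:9](C(=O)C(F)(F)F)=[CH2:7]>>C[C@:9]1(C(=O)C(F)(F)F)[C:2](F)(F)[CH2:7]1`?

As drawn, from left to right, this step is an addition of a singlet carbene to an alkene (cyclopropanation). Two bonds have to be made, C2-C7 and C2-C9, and each starts from the carbene carbon C2. No bond breaks; C7-C9 drops to a single bond.

On the left stand two molecules. The first is difluorocarbene, `F[C:2]F`, where C2 carries two fluorine atoms and has no further neighbour. The second is the alkene `[CH2:7]=[C:9](C)C(=O)C(F)(F)F`. Its double bond joins C7, a methylene end with two hydrogens, to C9. C9 carries a methyl group and a carbonyl carbon. That carbonyl carbon in turn carries a trifluoromethyl group.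

On the right stands one molecule, the cyclopropane `C[C@@:9]1(C(=O)C(F)(F)F)[CH2:7][C:2]1(F)F`, a ring of three carbons. In it, C2 has four neighbours: its two fluorine atoms, C7 and C9. C7 is bonded to its two hydrogens, C2 and C9. C9 has four carbon neighbours: C2, C7, the methyl carbon and the carbonyl carbon. The drawing gives C9 a defined configuration.

The energies are electronic, in the gas phase; by reaction energy is meant the difference between the separate, relaxed molecules of the two sides; one set of geometries, optimised at B3LYP-D3(BJ)/def2-SVP, serves both levels. The reaction energy of this step is -53.2 kcal/mol at B3LYP-D3(BJ)/def2-SVP, -43.5 kcal/mol at B3LYP-D3(BJ)/def2-TZVP: the reaction energy shifts by +9.7 kcal/mol. For this class (153 counted steps), the shift has its median at +9.4 kcal/mol; +8.7 kcal/mol to +10.1 kcal/mol holds eight of ten; this step is among those counted and lies inside that span. As to a further step of the class, its reaction energy at B3LYP-D3(BJ)/def2-SVP plus 9.4 kcal/mol stands for the one at B3LYP-D3(BJ)/def2-TZVP, with a margin of 0.7 kcal/mol, that span's farthest reach from its median; the margin tells how well the one level can stand in for the other in this class, not how accurate either is. This step by the rule: -53.2 kcal/mol plus 9.4 kcal/mol comes to -43.8 kcal/mol, against -43.5 kcal/mol at B3LYP-D3(BJ)/def2-TZVP, 0.3 kcal/mol away, inside the margin; without the median shift the two values lie 9.7 kcal/mol apart.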